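The azide `C[Si](C)(C)[N:4]=[N+:9]=[N-:2]` has a trimethylsilyl group on N4, the nitrogen at one end of its chain of three. N9 stands in the middle of that chain with a formal positive charge, and N2 at the open end has a formal negative charge and no further group. The alkyne `c1cc([C:8]#[CH:1])ccn1` has a pyridine ring on C8, attached through the ring carbon across from the ring nitrogen, while C1, the other carbon of the triple bond, has one hydrogen. The step as drawn is `C[Si](C)(C)[N:4]=[N+:9]=[N-:2].c1cc([C:8]#[CH:1])ccn1>>C[Si](C)(C)[n:4]1[n:9][n:2][c:8](-c2ccncc2)[cH:1]1`. As drawn, from left to right, this step is a 1,3-dipolar cycloaddition of an azide to an alkyne.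

The product `C[Si](C)(C)[n:4]1[n:9][n:2][c:8](-c2ccncc2)[cH:1]1` is a triazole, a five-membered ring made of N4, N9, N2, C8 and C1. Two bonds are new on this side. N4-C1 forms between the silyl-bearing nitrogen and the hydrogen-bearing carbon. N2-C8 forms between the open end of the azide and the carbon with the pyridine ring. No link between two atoms is gone on the product side. C1-C8, a triple bond in the alkyne, is a ring bond in the product, and N4-N9 and N9-N2 are ring bonds as well. The formal charges of the azide are absent from the product as drawn. In the new ring, C1 stands between N4 with its silyl group and C8 with its pyridine ring, and the hydrogen on C1 is the one hydrogen on that ring.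

By reaction energy is meant the difference between the separate, relaxed molecules of the two sides; the geometries come from B3LYP-D3(BJ)/def2-SVP and stay the same at both levels; all energies are electronic energies in the gas phase. The reaction energy of this step is -69.3 kcal/mol at B3LYP-D3(BJ)/def2-SVP, -60.9 kcal/mol at B3LYP-D3(BJ)/def2-TZVP; the shift is +8.4 kcal/mol. For this class (427 counted steps), the median shift is +8.2 kcal/mol and eight of ten fall between +7.1 kcal/mol and +9.3 kcal/mol; this step is among those counted and lies inside that span. With a further step of this class in hand, its reaction energy at B3LYP-D3(BJ)/def2-SVP plus 8.2 kcal/mol stands for the one at B3LYP-D3(BJ)/def2-TZVP, usually to within 1.1 kcal/mol, that span's farthest reach from its median; what the margin covers is the shift's spread among the counted steps, not the error of either level. On this step: -69.3 kcal/mol plus 8.2 kcal/mol gives -61.1 kcal/mol, against -60.9 kcal/mol at B3LYP-D3(BJ)/def2-TZVP; the difference, 0.2 kcal/mol, is inside the margin.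

How often such an estimate holds was counted on some computed cases of the class; for further cases it may hold less often.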